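Start with the groups around the reacting atoms. In `[CH2:3]=[N+:1]([O-:7])c1ccccc1`, N1 carries a phenyl group and the formal positive charge, O7 carries the formal negative charge, and C3 is a methylene end. In `[CH:5]#[C:4]SC`, a methylthio group stands on C4, and C5 is the terminal carbon with the one hydrogen of the alkyne.

What do these two molecules make? The step as drawn is `c1ccc([N+:1](=[CH2:3])[O-:7])cc1.CS[C:4]#[CH:5]>>CS[C:4]1=[CH:5][O:7][N:1](c2ccccc2)[CH2:3]1`. As drawn, from left to right, this step is a 1,3-dipolar cycloaddition of a nitrone to an alkyne. Two bonds form, C3-C4 and O7-C5, while C3-N1 drops to a single bond and C4-C5 drops to a double bond. The product ring holds N1, O7, C5, C4 and C3, with the phenyl group still on N1 and the methylthio group still on C4.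

What barrier would one expect from the structures alone? The forecaster reasoned that distorting the alkyne would cost energy. The forecaster thought that the sulfur donor would repay only part of that cost.

And the energy of the whole step? The forecaster reasoned that two strong sigma bonds would replace the pi bond of the alkyne and the formal pi bond of the nitrone. The forecaster expected the charge separation of the dipole to be lost as well. The forecaster concluded that the step should be strongly exothermic.

How high is the barrier, then? Unless the sentence names something else, read every energy as electronic energy at ωB97M-V/def2-TZVP on geometries from B3LYP-D3(BJ)/def2-SVP in the gas phase and every barrier as measured from the separated molecules. The calculation finds an 8.0 kcal/mol barrier at ωB97M-V/def2-TZVP//B3LYP-D3(BJ)/def2-SVP in the gas phase, in electronic energy, above the separated molecules. The blind forecast of 15.0 kcal/mol for the barrier in electronic energy above the separated molecules at ωB97M-V/def2-TZVP//B3LYP-D3(BJ)/def2-SVP in the gas phase turned out 7.0 kcal/mol too high.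

From where is that climb counted? The two partners can also sit together as a complex, and the count can start there. From that starting point the path has a 12.6 kcal/mol barrier at ωB97M-V/def2-TZVP//B3LYP-D3(BJ)/def2-SVP in the gas phase, in electronic energy, above the complex of the two partners. Counted from the complex of the two partners the barrier in electronic energy at B3LYP-D3(BJ)/def2-SVP in the gas phase is 6.2 kcal/mol higher than counted from the separated molecules. The depth of the complex is no sharp number here: in a double-zeta basis close partners borrow each other's basis functions, and that lowers both the complex and the transition state by a few kcal/mol against the separated molecules.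

What happens when the structures stay and the method changes? Here, one set of structures, the saddle point and the minima on both sides as optimised at B3LYP-D3(BJ)/def2-SVP, gives a barrier in electronic energy above the separated molecules in the gas phase of 3.1 kcal/mol at B3LYP-D3(BJ)/def2-SVP, 2.5 kcal/mol at B3LYP-D3(BJ)/6-31G(d), 7.7 kcal/mol at M06-2X/6-311+G(d,p), 9.0 kcal/mol at ωB97X-D/6-311+G(d,p) and 8.0 kcal/mol at ωB97M-V/def2-TZVP. Each method can then be set against the one that made the geometries. In one case, with B3LYP-D3(BJ)/def2-SVP as the reference, B3LYP-D3(BJ)/6-31G(d)//B3LYP-D3(BJ)/def2-SVP moves the barrier, counted from the separated molecules, by no more than 0.6 kcal/mol, in electronic energy in the gas phase: the two values count as about the same. In a second case, with B3LYP-D3(BJ)/def2-SVP as the reference, M06-2X/6-311+G(d,p)//B3LYP-D3(BJ)/def2-SVP gives a barrier, counted from the separated molecules, that is 4.6 kcal/mol higher, in electronic energy in the gas phase. In a third, with B3LYP-D3(BJ)/def2-SVP as the reference, ωB97X-D/6-311+G(d,p)//B3LYP-D3(BJ)/def2-SVP gives a barrier, counted from the separated molecules, that is 5.9 kcal/mol higher, in electronic energy in the gas phase.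

Where does the step lead? On this question, the blind forecast of -44.0 kcal/mol for the reaction energy in electronic energy between the separate, relaxed molecules of the two sides at ωB97M-V/def2-TZVP//B3LYP-D3(BJ)/def2-SVP in the gas phase turned out 9.2 kcal/mol too high. The calculation has a reaction energy of -53.2 kcal/mol at ωB97M-V/def2-TZVP//B3LYP-D3(BJ)/def2-SVP in the gas phase, in electronic energy, between the separate, relaxed molecules of the two sides. The path shows a reaction energy of -47.7 kcal/mol at ωB97M-V/def2-TZVP//B3LYP-D3(BJ)/def2-SVP in the gas phase, in electronic energy, between the minima at the two ends of the path. The same path also shows a reaction energy of -47.5 kcal/mol at B3LYP-D3(BJ)/def2-SVP in the gas phase, in electronic energy, between the minima at the two ends of the path.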